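The bonds to be made and broken can be read off the atom labels of the drawn reaction: `[CH2:7]=[NH+:5][CH2-:1].[H]/N=[CH:6]\N>>[H]/N=[C:6](\N)[CH2:1][NH:5][CH3:7]`. The steps of one class all share one pattern of changing bonds between the same elements; in this step a carbon-carbon bond forms, a carbon-hydrogen bond forms, a carbon-hydrogen bond breaks and a carbon-nitrogen double bond becomes a single bond; the members are steps that start from two molecules, taken from a public data set and computed anew. In the steps of one class the same bonds change and the same ones share an atom; the members have at most 10 non-hydrogen atoms.

One molecule is an azomethine ylide, a chain of three non-hydrogen atoms. C7 is a methylene carbon joined to N5 by a double bond. N5 carries one hydrogen and the formal positive charge. C1 is a methylene carbon joined to N5 by a single bond, and it carries the formal negative charge. The two charges cancel, and the chain is neutral overall. The other molecule is formamidine. Its central carbon C6 bears the hydrogen H6, an imine nitrogen with one hydrogen, and an amino nitrogen with two hydrogens. C1-C6 forms, and this new bond joins one end of the chain to the central carbon of formamidine. C6-H6 breaks and C7-H6 forms, so H6 ends up on the other end of the chain. C7-N5 drops to a single bond. At the saddle point, C1, C6, H6, C7 and N5 form a ring of five atoms. In the product, C6 bears C1 in place of H6, C1 is a methylene link between C6 and N5, N5 is an uncharged amine nitrogen with one hydrogen, and C7 is a methyl carbon.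

In this class two molecules meet at the saddle point; level, geometries and harmonic frequencies: B3LYP-D3(BJ)/def2-SVP, gas phase; both barriers count from the separated molecules. To the electronic barrier is added the change in zero-point energy, the energy that a molecule's vibrations keep even at absolute zero. +0.1 kcal/mol: that is the correction of this step, whose barrier is 18.3 kcal/mol in electronic energy and 18.4 kcal/mol with zero-point energy. Among 64 steps of this class the correction runs from -1.6 kcal/mol to -0.2 kcal/mol in four cases of five, with -0.9 kcal/mol as its median; the step told here lies over that range. An estimate for a further step of the class: its electronic barrier with 0.9 kcal/mol taken off, give or take 0.7 kcal/mol; at least four counted steps in five bear that out. Here: 18.3 kcal/mol less 0.9 kcal/mol leaves 17.4 kcal/mol, against 18.4 kcal/mol computed: 1.0 kcal/mol apart, outside the margin.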